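`C1CC[CH:2]=[N+:6]([O-:3])C1.C1COC([C:4]#[N:1])O1`

Each member of this series starts from the same cyclic partner, `[O-:3][N+:6]1=[CH:2]CCCC1`. In it, C2 carries one hydrogen and one ring methylene group and is doubly bonded to N6. N6 bears a formal positive charge and holds O3, an oxygen outside the ring with a formal negative charge. The ring counts six atoms, five carbons and N6. The other partner is a nitrile, with C4 triply bonded to N1 and one group on C4, as in `N#CC1OCCO1`. The change as drawn for this member is `C1CC[CH:2]=[N+:6]([O-:3])C1.C1COC([C:4]#[N:1])O1>>C1CC[C@H:2]2[N:6](C1)[O:3][C:4](C1OCCO1)=[N:1]2`. Two bonds form, C2-N1 and O3-C4. C2-N6 drops to a single bond, and N1-C4 drops to a double bond. At the transition state, the reacting atoms C2, N6, O3, C4 and N1 form a ring of five atoms. The product `C1CC[N:6]2[O:3][C:4](C3OCCO3)=[N:1][C@H:2]2C1` keeps this new ring, and C2 and N6 now belong to both of its fused rings.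

Every member shares these changes, and the labels stay the same throughout. What differs is the group on C4, which sits directly on a reacting atom, one bond away from N1. In the 1,3-dioxolan-2-yl member, the atom bonded to C4 is a ring carbon with one hydrogen and two ring oxygens as neighbours. In `[N:1]#[C:4]c1ncco1`, the oxazol-2-yl member, the atom bonded to C4 is again a carbon in a five-membered ring, this time between one ring oxygen and one ring nitrogen, and it carries no hydrogen. The two other members have open chains. In `COC[C:4]#[N:1]`, the methoxymethyl member, C4 bears a methylene group that holds the oxygen of a methoxy unit. In `CCC[C:4]#[N:1]`, the propyl member, C4 bears a chain of three carbons and no heteroatom at all. The drawings thus give two groupings. By shape, the two ring groups stand apart from the two chains. By the heteroatoms on the atom attached to C4, the count runs two, two, one and none.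

What height of barrier goes with each of these groups, and which other computed quantity changes from member to member along with it? Throughout, the level is ωB97M-V/def2-TZVP//B3LYP-D3(BJ)/def2-SVP in the gas phase, the energies are given in electronic energy and a barrier is counted from the separated molecules, unless something else is named. In rising order of the barrier in electronic energy above the separated molecules at ωB97M-V/def2-TZVP//B3LYP-D3(BJ)/def2-SVP in the gas phase: the 1,3-dioxolan-2-yl member, 4.0 kcal/mol; the oxazol-2-yl member, 8.1 kcal/mol, and the propyl member, 8.2 kcal/mol, and the methoxymethyl member, 8.9 kcal/mol, about the same. The series spans a range of 4.9 kcal/mol between the lowest and the highest value of the barrier in electronic energy above the separated molecules at ωB97M-V/def2-TZVP//B3LYP-D3(BJ)/def2-SVP in the gas phase in the series.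

The energy of the whole change, from the separated partners to the bicyclic product, is the first quantity to ask about. For the dioxolane ring on C4, the calculation arrives at a reaction energy of -31.7 kcal/mol in electronic energy between the separate, relaxed molecules of the two sides at ωB97M-V/def2-TZVP//B3LYP-D3(BJ)/def2-SVP in the gas phase for the 1,3-dioxolan-2-yl member. Next comes a reaction energy of -27.2 kcal/mol in electronic energy between the separate, relaxed molecules of the two sides at ωB97M-V/def2-TZVP//B3LYP-D3(BJ)/def2-SVP in the gas phase for the methoxymethyl member. Beside it stands a reaction energy of -28.2 kcal/mol in electronic energy between the separate, relaxed molecules of the two sides at ωB97M-V/def2-TZVP//B3LYP-D3(BJ)/def2-SVP in the gas phase for the propyl member. There remains a reaction energy of -29.1 kcal/mol in electronic energy between the separate, relaxed molecules of the two sides at ωB97M-V/def2-TZVP//B3LYP-D3(BJ)/def2-SVP in the gas phase for the oxazol-2-yl member.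

Now the geometry of the saddle point, where the two new bonds are still being made. At the nitrogen side of the new ring, in rising order of the length of C2-N1 at the transition state: the methoxymethyl member, 2.06 Å, and the propyl member, 2.07 Å, about the same; the oxazol-2-yl member, 2.11 Å, and the 1,3-dioxolan-2-yl member, 2.13 Å, about the same. At the oxygen side, in rising order of the length of O3-C4 at the transition state: the oxazol-2-yl member, 1.78 Å, and the methoxymethyl member, 1.79 Å, and the 1,3-dioxolan-2-yl member, 1.81 Å, about the same; the propyl member, 1.87 Å.

For what comes next, the bond orders are of Wiberg's kind, in the IAO basis and the charges are IAO charges, at B3LYP-D3(BJ)/def2-SVP. Where on the path does each saddle point lie? In the computed structures, the transition state of the 1,3-dioxolan-2-yl member is early, and the transition state of the methoxymethyl member is central. Likewise, the transition state of the propyl member is central, and the transition state of the oxazol-2-yl member is central. On the balance of the two new bonds in the open propyl chain, at the transition state of the propyl member, O3-C4 and C2-N1 are about equally far along.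

The group varies right at C4, so the charge on that atom is the next question. The optimised structures carry a charge of 0.15 e on C4 at the transition state of the 1,3-dioxolan-2-yl member and a charge of 0.18 e on C4 at the transition state of the methoxymethyl member. Beside these stand a charge of 0.19 e on C4 at the transition state of the propyl member and a charge of 0.17 e on C4 at the transition state of the oxazol-2-yl member. What charge does the oxygen closing onto C4 carry? The two members with an oxygen-bearing saturated group on C4 show a charge of -0.42 e on O3 at the transition state of the 1,3-dioxolan-2-yl member and a charge of -0.42 e on O3 at the transition state of the methoxymethyl member. The remaining two show a charge of -0.45 e on O3 at the transition state of the propyl member and a charge of -0.40 e on O3 at the transition state of the oxazol-2-yl member.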